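The step as drawn: `CC(=O)C1(C(C)=O)C[CH:2]([S@@:8](C)=[O:9])[CH2:6]1>>CC(=O)C1(C(C)=O)C[CH:2]=[CH:6]1.C[S:8][OH:9]`. The step drawn here, read from left to right, is a sulfoxide syn elimination.

The reactant is a cyclobutane. One ring carbon is quaternary and carries two acetyl groups. On one side of that carbon lies an unlabelled ring methylene, and this methylene is bonded to C2. C2 carries one hydrogen and the sulfur S8, a stereocentre as drawn, which bears a methyl group and the oxygen O9. On the other side of the quaternary carbon lies C6, also a ring methylene and the direct neighbour of C2; H6 is one of its two hydrogens. The oxygen O9 takes up H6, so the H6-O9 bond forms while the H6-C6 bond breaks. The C2-S8 bond breaks as well, S8-O9 drops to a single bond, and C6-C2 rises to a double bond. The ring product is a cyclobutene with its new double bond between C2 and C6, each now bearing one hydrogen. The small product has S8 bonded to the methyl group and to a hydroxyl group made of O9 and the former H6.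

Geometries from B3LYP-D3(BJ)/def2-SVP; on them electronic energies in the gas phase, barriers from the reactant at its lowest located minimum. This step's barrier reads 29.1 kcal/mol at B3LYP-D3(BJ)/def2-SVP and 36.3 kcal/mol at B3LYP-D3(BJ)/def2-TZVP, a move by +7.2 kcal/mol. The median move among 121 steps of its class computed alike is +6.1 kcal/mol; the middle eight tenths reach from +5.0 kcal/mol to +7.2 kcal/mol: this step lies at the upper edge of that span. What carries over to a next step computed alike is the barrier at B3LYP-D3(BJ)/def2-SVP plus the class's median, with an allowance of 1.1 kcal/mol, as an estimate of the barrier at B3LYP-D3(BJ)/def2-TZVP: it held in eight of ten or more of these steps. Before anything is added, this step's two barriers stand 7.2 kcal/mol apart; the median puts the sum at 35.2 kcal/mol, a distance of 1.1 kcal/mol: within the allowance. This step is not among the 121 steps counted.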